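Student: What does the azide in this pyridine compound do, and which bonds change?

Tutor: Read the groups at the reacting atoms off the drawing: `c1ccc(/[CH:2]=[CH:4]/[CH2:3][N:7]=[N+:6]=[N-:9])nc1>>c1ccc([C@@H:2]([N:9]=[N+:6]=[N-:7])[CH:4]=[CH2:3])nc1`. As drawn, from left to right, this step is a [3,3]-sigmatropic shift of an allylic azide (Winstein rearrangement). In the reactant, C2 carries one hydrogen and a pyridine ring, attached through the ring carbon next to the ring nitrogen. C2 is double-bonded to C4, and C4 is joined to the methylene carbon C3. C3 carries the azide chain through N7, with N6 in the middle and N9 at the free end, where the formal negative charge stands. In the product, C2 has four different groups: the ring, a hydrogen, C4 and the azide chain, now attached through N9. C2 is a stereocentre there, and the drawing gives one enantiomer. C3 is the terminal methylene carbon of a vinyl group. N9-C2 forms and N7-C3 breaks. C3-C4 rises to a double bond and C4-C2 drops to a single bond. N7 is now the free end of the azide chain and carries the formal negative charge.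

Every barrier here is an electronic energy at B3LYP-D3(BJ)/def2-SVP; as its zero a barrier has the reactant at its lowest located minimum; the structures are the gas-phase ones throughout, and a solvent model is laid on them in single-point calculations. This step's barrier is 25.4 kcal/mol in the gas phase and 24.6 kcal/mol in a conductor-like polarizable continuum model of toluene, and the shift is -0.8 kcal/mol. Among the steps counted for the class, 140 in all, the median of the shifts is -0.9 kcal/mol, and -1.4 kcal/mol to -0.4 kcal/mol is the span of eight in ten; this step belongs to those counted and lies within that span. When a further step of the class is taken up, take 0.9 kcal/mol off its barrier in the gas phase to estimate the one in the conductor-like model of toluene, the margin being 0.5 kcal/mol (so far does the span reach from its median); the margin is on the shift alone, not on how true the continuum model is; with 0.5 kcal/mol of margin on 0.9 kcal/mol, eight cases of ten share the sign of the shift, while its size runs from -1.4 kcal/mol to -0.4 kcal/mol. Carried out on this step, the rule gives 25.4 kcal/mol less 0.9 kcal/mol, that is 24.5 kcal/mol; the calculation in the conductor-like model of toluene gives 24.6 kcal/mol; the two lie 0.1 kcal/mol apart, inside the margin; the barrier in the gas phase, left as it is, lies 0.8 kcal/mol from the value computed in the conductor-like model of toluene.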